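`CN(C)C(=O)[C@@:5](C)([O:9][C:4](C)=[O:6])[CH3:8]`

A: C5 carries a methyl group, the dimethylamide group, the acetate oxygen O9 and the methyl carbon C8, and C8 carries H8. O9 is bonded to C4, which bears a further methyl group and the carbonyl oxygen O6.

B: Write the step out for me.

A: As drawn, the step is `CN(C)C(=O)[C@@:5](C)([O:9][C:4](C)=[O:6])[CH3:8]>>C[C:4]([OH:6])=[O:9].CN(C)C(=O)[C:5](C)=[CH2:8]`.

B: Which bonds change?

A: H8-O6 forms, while H8-C8 and C5-O9 break. C5-C8 rises to a double bond, C4-O9 rises to a double bond, and C4-O6 drops to a single bond.

A: The step drawn here, read from left to right, is an ester pyrolysis (syn elimination of an acid from a carboxylic or carbonic ester).

B: What would one expect from these structures alone?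

A: The forecaster reasoned that no charged intermediate would be needed, so it expected a single transition state and one stage. The forecaster argued that positive character at the tertiary center C5 should be stabilized by the methyl group. The new double bond was expected to be conjugated with the amide carbonyl. Both effects should lower the barrier below that of a simple acetate. The forecaster thought that the amide carbonyl would slightly temper the positive charge on C5.

B: And the hydrogen?

A: The forecaster reasoned that H8-C8 would have to stretch before H8-O6 could form appreciably, so it expected H8-C8 to change earlier. The forecaster expected the hydrogen to stand roughly midway at the transition state, and it judged the transition state central overall.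

B: Then let us walk the path.

A: Barriers are counted from the minimum at the reactant end of the path; unless something else is named they are given in electronic energy, in the gas phase, at B3LYP-D3(BJ)/def2-SVP. For the bonds, the bond orders are of Wiberg's kind, in the IAO basis and the charges are IAO charges.

B: Name the bonds to watch.

A: Watch H8-O6, H8-C8 and C5-O9. 27% into the stretch of the path in which the bonds change, the electronic energy at B3LYP-D3(BJ)/def2-SVP in the gas phase stands at 25.6 kcal/mol above the minimum at the reactant end of the path; H8-O6 is 1.77 Å long (bond order 0.06), H8-C8 is 1.10 Å long (0.85), C5-O9 is 1.86 Å long (0.64).

B: Where does the transition state lie?

A: The transition state lies at 61% of the stretch of the path in which the bonds change. The blind forecast that the transition state would be central holds: the three forming and breaking bonds have made 53% of their change in bond order at the transition state, on average: by that measure (under 40% early, over 60% late) it is central; where it lies on the way, in per cent of the stretch, is another measure.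

B: How do C5-O9 and H8-O6 compare there?

A: At the transition state, H8-O6 is less advanced than C5-O9.

B: Now the course of the bonds along the path.

A: The blind forecast that the path would run in one stage holds: along the path the bonds change in one stage.

B: Do H8-C8 and H8-O6 change one after the other?

A: The forecast that H8-C8 would change before H8-O6 along the path stays open: the calculation does not settle it.

B: How high is the saddle point?

A: The calculation gives a barrier in electronic energy above the minimum at the reactant end of the path at ωB97M-V/def2-TZVP//B3LYP-D3(BJ)/def2-SVP in the gas phase that comes to 43.9 kcal/mol. The path itself has a barrier in electronic energy above the minimum at the reactant end of the path at B3LYP-D3(BJ)/def2-SVP in the gas phase that comes to 38.5 kcal/mol. The blind forecast of 41.0 kcal/mol for the barrier in electronic energy above the minimum at the reactant end of the path at B3LYP-D3(BJ)/def2-SVP in the gas phase was 2.5 kcal/mol too high.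

B: Beyond the saddle point, look at H8 and O6 again.

A: 74% into the stretch of the path in which the bonds change, the electronic energy at B3LYP-D3(BJ)/def2-SVP in the gas phase stands at 29.1 kcal/mol above the minimum at the reactant end of the path; H8-O6 is 1.02 Å long (bond order 0.67), H8-C8 is 1.64 Å long (0.15), C5-O9 is 2.20 Å long (0.09). The point at 74% of that stretch is not the path's end: its energy stands 20.3 kcal/mol above the minimum at the product end of the path. The step carries a reaction energy of 8.8 kcal/mol in electronic energy between the minima at the two ends of the path at B3LYP-D3(BJ)/def2-SVP in the gas phase.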